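Both substrates, `C=[C:2]([NH2:3])/[N:4]=[CH:1]\C` and `C=[C:2](/[N:4]=[CH:1]\C)[NH:3]C`, carry an amino nitrogen N3 on C2, and C2 is joined through the imine nitrogen N4 to the imine carbon C1, which bears a methyl group. A terminal methylene group also sits on C2. In the step considered here, written for the parent as `C=[C:2](/[N:4]=[CH:1]\C)[NH2:3]>>[CH2-][C:2]1=[N:4][C@@H:1](C)[NH2+:3]1`, the N3-C1 bond forms and closes a ring of four atoms. As drawn, the products `[CH2-][C:2]1=[N:4][C@@H:1](C)[NH2+:3]1` and `[CH2-][C:2]1=[N:4][C@H:1](C)[N@@H+:3]1C` place a formal positive charge on N3 and a formal negative charge on the methylene carbon. The single change between the two cases is the group on N3, hydrogen or methyl. It stands directly on an atom that receives the new bond.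

From the structures alone, the forecaster reasoned that a methyl group would make the lone pair of the attacking nitrogen more available. It reasoned further that positive charge should build up on this nitrogen along the path, and that a polarizable methyl group would stabilise that charge more than a hydrogen would. The forecaster thought that extra donation into the conjugated reactant would offset part of this gain. The forecaster therefore expected the methyl member to have the lower barrier, by a clear margin that should not be large.

For the energies that follow, barriers are counted from the minimum at the reactant end of the path; unless something else is named they are given in electronic energy, in the gas phase, at ωB97M-V/def2-TZVP//B3LYP-D3(BJ)/def2-SVP. On the direction of the effect, the blind forecast that the methyl member would have the lower barrier holds: the barrier in electronic energy above the minimum at the reactant end of the path at ωB97M-V/def2-TZVP//B3LYP-D3(BJ)/def2-SVP in the gas phase for the hydrogen member, 53.7 kcal/mol, is higher than that for the methyl member, 51.3 kcal/mol. Taken from one member to the other, the barrier in electronic energy above the minimum at the reactant end of the path at ωB97M-V/def2-TZVP//B3LYP-D3(BJ)/def2-SVP in the gas phase of the methyl member lies 2.4 kcal/mol below that of the hydrogen member. The blind forecast of 3.0 kcal/mol for the gap by which the methyl member would lie below the other, both barriers taken in electronic energy above the minimum at the reactant end of the path at ωB97M-V/def2-TZVP//B3LYP-D3(BJ)/def2-SVP in the gas phase, came out 0.6 kcal/mol too large, which counts as a hit.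

The bond to ask about next is the one made at the substituted atom, N3-C1. On definitions, the bond orders are of Wiberg's kind, in the IAO basis, at B3LYP-D3(BJ)/def2-SVP. For this bond the calculation finds that the share of its change in bond order that N3-C1 has made at the transition state of the hydrogen member, 65%, and that at the transition state of the methyl member, 66%, are about the same. As to the position of the saddle point along the path, the transition state is late in both members. Where the step ends is the remaining question: the reaction energy in electronic energy between the minima at the two ends of the path at ωB97M-V/def2-TZVP//B3LYP-D3(BJ)/def2-SVP in the gas phase for the methyl member, 42.8 kcal/mol, is lower than that for the hydrogen member, 45.8 kcal/mol.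

The barriers at the level of the geometries themselves close the comparison. The hydrogen member has a barrier of 54.7 kcal/mol in electronic energy above the minimum at the reactant end of the path at B3LYP-D3(BJ)/def2-SVP in the gas phase for the hydrogen member. The methyl member shows a barrier of 52.6 kcal/mol in electronic energy above the minimum at the reactant end of the path at B3LYP-D3(BJ)/def2-SVP in the gas phase for the methyl member.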